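A para-nitrophenyl group sits on one carbon of the six-membered ring that reacts, and the two ring carbons that give up hydrogen carry no other group: `O=[N+]([O-])c1ccc([C:3]2=[CH:8][CH2:4][CH:2]=[CH:5][CH2:10]2)cc1>>O=[N+]([O-])c1ccc(-[c:3]2[cH:8][cH:4][cH:2][cH:5][cH:10]2)cc1.[H][H]`. The step drawn here, read from left to right, is a loss of dihydrogen from a cyclohexa-1,4-diene to an arene.

The reactant is built from two six-membered rings joined by one carbon-carbon single bond. One ring is a benzene ring with a nitro group para to that link; the nitrogen of the group carries a formal positive charge and one of its oxygens a formal negative charge. The other ring is the diene, and its atoms run C3, C8, C4, C2, C5, C10 and back to C3. C3 holds the aryl group and bears no hydrogen. It is doubly bonded to C8, which bears one hydrogen. The second double bond of the ring is C2-C5, and C2 and C5 bear one hydrogen each. Between the two double bonds stand the methylene carbons C4 and C10, each with two hydrogens. C4 lies between C8 and C2, and C10 lies between C5 and C3. These two carbons stand opposite each other across the ring.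

Of the two hydrogens on C4, H4 is the one that reacts; on C10 it is H10. The C4-H4 bond breaks, the C10-H10 bond breaks, and the new bond H4-H10 forms, giving dihydrogen, `[H][H]`. Within the ring, C4-C8, C4-C2, C3-C10 and C10-C5 gain double-bond character, while C8-C3 and C5-C2, the two drawn double bonds of the reactant, become bonds of a new benzene ring. The product, `O=[N+]([O-])c1ccc(-[c:3]2[cH:8][cH:4][cH:2][cH:5][cH:10]2)cc1`, has that second benzene ring where the diene stood: C4 and C10 now bear one hydrogen each, and C3 holds the nitrophenyl group.

B3LYP-D3(BJ)/def2-SVP for energies, geometries and harmonic frequencies alike, an ideal gas at 298.15 K and 1 atm; in this class one molecule passes through the saddle point, and barriers count from the reactant at its lowest located minimum. The Gibbs free energy of activation is the electronic barrier plus the changes in zero-point energy and thermal enthalpy, plus the entropy term, which is minus the temperature times the change in entropy. The barrier goes from 46.2 kcal/mol in electronic energy to 42.4 kcal/mol in free energy: by -3.8 kcal/mol. Over 74 counted reactions of the class: a median of -4.0 kcal/mol, -4.3 kcal/mol to -3.5 kcal/mol for four in five; here it lies inside that range. For a further reaction of the class: its electronic barrier less 4.0 kcal/mol, margin 0.5 kcal/mol: enough in at least four of five counted reactions. Here: 42.2 kcal/mol with the median correction, 42.4 kcal/mol by the calculation: 0.2 kcal/mol apart, inside the margin.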